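`FC(F)(F)[C:5]#[N+:9][S-:7].CC(=O)[C:2]#[CH:6]`

A trifluoromethyl group stands on C5 and an acetyl group on C2 in the reaction `FC(F)(F)[C:5]#[N+:9][S-:7].CC(=O)[C:2]#[CH:6]>>CC(=O)[c:2]1[c:5](C(F)(F)F)[n:9][s:7][cH:6]1`. One partner is the nitrile sulfide `FC(F)(F)[C:5]#[N+:9][S-:7]`: its chain runs from the trifluoromethyl carbon through C5 and N9 to S7. C5 is triple-bonded to N9, N9 bears a formal positive charge, and the terminal S7 bears a formal negative charge. The other partner is the alkyne `[CH:6]#[C:2]C(C)=O`, in which C2 is triple-bonded to C6. C2 is bonded to the carbonyl carbon of the acetyl group, and C6 is a terminal carbon bearing one hydrogen atom. The two alkyne carbons therefore differ: one carries a substituent, the other only hydrogen. The nitrile sulfide has two ends that can take up new bonds, C5 and S7. In the product these ends are joined to the alkyne carbons: C5-C2 forms, and S7-C6 forms. C5-C2 links the carbon bearing the trifluoromethyl group to the carbon bearing the acetyl group, so the two groups end up on neighbouring ring carbons. S7-C6 links the sulfur to the carbon bearing hydrogen, so the one ring hydrogen stands next to sulfur. N9 stays bonded to both C5 and S7. Going round the product from C2, one passes C5, N9, S7 and C6 and returns to C2. The product is thus an isothiazole, a five-membered ring in which nitrogen and sulfur are neighbours. C5-N9, drawn as a triple bond in the nitrile sulfide, is a ring bond in the product, and C2-C6, drawn as a triple bond in the alkyne, is a ring bond as well. The formal charges on N9 and S7 are gone from the product as drawn. All these changes belong to one reaction step, with one saddle point between the complex of the two partners and the ring. How high is that saddle point? No structure was relaxed in a solvent: each number there rests on single points at the gas-phase geometries and is set against the gas phase; energies are electronic, at B3LYP-D3(BJ)/def2-SVP, the barrier counted from the complex of the two partners; 0.5 kcal/mol or less counts as about the same. The calculation finds a barrier of 8.3 kcal/mol in the gas phase. In the conductor-like model acetonitrile lowers the barrier by 0.3 kcal/mol and toluene lowers it by 0.1 kcal/mol: both count as about the same as in the gas phase. In SMD acetonitrile raises the barrier by 0.2 kcal/mol and toluene raises it by 0.5 kcal/mol: both count as about the same as in the gas phase. Between the conductor-like model and SMD the barrier differs most for toluene: by 0.6 kcal/mol, SMD's being the higher. Charges are IAO charges. The labelled atoms are C5, N9 and S7 of the nitrile sulfide and C2 and C6 of the alkyne; at them C5-C2 and S7-C6 form, and C5-N9 and C2-C6 drop in bond order. At the transition state the labelled atoms bear 0.18 e more charge, signs aside, than at the reactant end of the path. Of every 100 steps computed alike whose labelled atoms bear over 0.10 e more charge, signs aside, at the transition state, acetonitrile in the conductor-like model lowers the barrier in 62, leaves it about the same in 21 and raises it in 17: this step is one of the 21 with about the same barrier; in SMD acetonitrile leaves this step's barrier about the same.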